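The question: for the step `COCc1cc[c:2]([O:9]/[C:4](C(F)(F)F)=[N:6]/C)cc1>>COCc1cc[c:2]([N:6](C)[C:4](C(F)(F)F)=[O:9])cc1`, which bonds change, how high is the barrier, and how does the path run from one end to the other?

The answer starts from the drawing. C2 is a carbon of the benzene ring and carries O9. The methoxymethyl group sits on the ring carbon para to C2. O9 is joined to C4, and C4 also carries the trifluoromethyl group and a double bond to N6. N6 bears a methyl group and has no bond to the ring. The ring therefore moves from O9 to N6 in this step: C2-N6 forms and C2-O9 breaks. In the product as drawn, O9-C4 rises to a double bond and C4-N6 drops to a single bond. The step drawn here, read from left to right, is a Chapman rearrangement.

From the structures one would expect N6 to attack C2 while C2-O9 is cleaved. The forecaster reasoned that the para group would give the ring no help with the negative charge building at C2. It thought that the trifluoromethyl group would make N6 a weaker nucleophile. The forecaster expected the barrier to be dominated by the geometry of the array around C2 and by what the ring gives up there. It concluded that C2-N6 would change earlier than C2-O9, with the carbon-oxygen bond breaking only once bonding to nitrogen had developed. The forecaster expected a central transition state with both partial bonds present. The forecaster pictured a single stage through one transition state and no intermediate.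

Now to the calculation. Unless something else is named, an energy here is an electronic energy at B3LYP-D3(BJ)/def2-SVP in the gas phase, and a barrier is counted from the minimum at the reactant end of the path. Charges are IAO charges and bond orders are Wiberg bond orders in the IAO basis.

Where does the transition state lie? The transition state lies at 47% of the stretch of the path in which the bonds change. For the two bonds at C2, at 47% of the stretch of the path in which the bonds change the electronic energy at B3LYP-D3(BJ)/def2-SVP in the gas phase is 43.7 kcal/mol above the minimum at the reactant end of the path, with C2-N6 at 1.93 Å (bond order 0.45), C2-O9 at 1.81 Å (0.49). As for the place of the saddle point, the blind forecast that the transition state would be central holds: judged by how far the bond changes have come, the transition state is central.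

How high is that saddle point? The calculation gives a 43.7 kcal/mol barrier in electronic energy above the minimum at the reactant end of the path at B3LYP-D3(BJ)/def2-SVP in the gas phase. Beside it stands a 45.2 kcal/mol barrier in electronic energy above the minimum at the reactant end of the path at ωB97M-V/def2-TZVP//B3LYP-D3(BJ)/def2-SVP in the gas phase. The blind forecast of 42.0 kcal/mol for the barrier in electronic energy above the minimum at the reactant end of the path at B3LYP-D3(BJ)/def2-SVP in the gas phase came out 1.7 kcal/mol too low, which counts as a hit.

How far has each of C2-N6 and C2-O9 come at the transition state? C2-O9 and C2-N6 are about equally far along at the transition state. C2-N6 is half changed at 50% of the stretch of the path in which the bonds change, and C2-O9 is half changed at 48% of that stretch. On the sequence of these two bonds, the blind forecast that C2-N6 would change before C2-O9 along the path stays open: the calculation does not settle it. The forecast that the path would run in one stage holds: along the path the bonds change in one stage.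

Then, for C2-N6 and C2-O9, at 99% of the stretch of the path in which the bonds change the electronic energy at B3LYP-D3(BJ)/def2-SVP in the gas phase is 6.1 kcal/mol above the minimum at the reactant end of the path, with C2-N6 at 1.54 Å (bond order 0.92), C2-O9 at 2.25 Å (0.04). The point at 99% of that stretch is not the path's end: its energy stands 25.4 kcal/mol above the minimum at the product end of the path. The step has a reaction energy of -19.3 kcal/mol in electronic energy between the minima at the two ends of the path at B3LYP-D3(BJ)/def2-SVP in the gas phase.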